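`C=C/[CH:9]=[N+:6](\C)[CH2-:8].C1CC1[C:3]#[CH:2]>>C=C[C@@H:9]1[N:6](C)[CH2:8][C:3](C2CC2)=[CH:2]1`

`C=C/[CH:9]=[N+:6](\C)[CH2-:8].CO[C:3]#[CH:2]>>C=C[C@@H:9]1[N:6](C)[CH2:8][C:3](OC)=[CH:2]1`

The two reactions shown share their class: either one, taken from left to right as drawn, is a 1,3-dipolar cycloaddition of an azomethine ylide to an alkyne.

In the cyclopropyl member and the methoxy member alike, the left-hand side holds the same azomethine ylide, in which C9 and N6 share a double bond, N6 carries a formal positive charge and C8, a methylene end, carries a formal negative charge. Beside it stands a terminal alkyne with the triple bond C2-C3. The right-hand side of each reaction is one neutral molecule with a five-membered ring of C9, N6, C8, C3 and C2. Two new bonds close that ring: C9-C2 forms, and C8-C3 forms. On the right-hand side, C9-N6 drops to a single bond and C2-C3 is a double bond in place of the triple bond. The formal charges on N6 and C8 are gone. The one group that is changed stands on C3: a cyclopropyl group, bonded through a ring carbon, in the cyclopropyl member, and a methoxy group, bonded through its oxygen, in the methoxy member. On the left-hand side this group sits on an alkyne carbon, C3, an atom whose bonds change. On the right-hand side it sits on that same atom, now a ring carbon bonded to C8 and double-bonded to C2.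

Neither the kind of energy nor the medium changes: each number is an electronic reaction energy in the gas phase; either member's reaction energy is a difference between the separate, relaxed molecules of the two sides: right-hand side less left-hand side; lower means more negative or less positive, and a lower member is named only where the two differ by more than 1.0 kcal/mol; at neither level is a structure relaxed again: reactants and products stand as optimised at B3LYP-D3(BJ)/def2-SVP.

The reaction energies at B3LYP/def2-SVP are -69.9 kcal/mol (the cyclopropyl member) and -81.7 kcal/mol (the methoxy member); the methoxy member's reaction energy is the lower of the two, by 11.8 kcal/mol.

The cyclopropyl member has a reaction energy of -76.8 kcal/mol at B3LYP-D3(BJ)/def2-SVP, the methoxy member one of -87.9 kcal/mol; the difference comes to 11.1 kcal/mol, and the lower value belongs to the methoxy member.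

Subtracting the cyclopropyl member's reaction energy from the methoxy member's gives the energy of a formal exchange: the methoxy member's reaction forwards, the cyclopropyl member's backwards.

From B3LYP/def2-SVP to B3LYP-D3(BJ)/def2-SVP, -6.9 kcal/mol is the shift of the cyclopropyl member's reaction energy and -6.2 kcal/mol that of the methoxy member's; with its sign, the difference is -11.8 kcal/mol before and -11.1 kcal/mol after the change, 0.7 kcal/mol apart.

For this class the count runs over 545 pairs, which draw on 374 reactions: this change of level shifts a reaction energy by 7.2 kcal/mol and the difference within a pair by 0.6 kcal/mol, median sizes; in eight pairs out of ten the difference changes by at most 1.1 kcal/mol; ranking is possible at B3LYP/def2-SVP for 483 pairs: at B3LYP-D3(BJ)/def2-SVP the ranking comes out the same in 462, opposite in none, too close to call in 21; this pair is part of that count.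

On a further pair from this class, take the difference as it stands at B3LYP/def2-SVP and use that value at B3LYP-D3(BJ)/def2-SVP: eight pairs out of ten stay within 1.1 kcal/mol; the lower member stays the lower in 462 of 483 pairs that can be ranked; the 0.6 kcal/mol of a difference compares with 7.2 kcal/mol for a reaction energy on its own: at least double; the accuracy of either level is not what these counts test.

Carried over unchanged, this pair's difference would be off by 0.7 kcal/mol, within the 1.1 kcal/mol allowed; the methoxy member stays the lower member, at B3LYP/def2-SVP and at B3LYP-D3(BJ)/def2-SVP.

How often such an estimate holds was counted on some computed cases of the class; for further cases it may hold less often.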